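The question is what the two sides of the step `[BH3-:5][NH3+:4].c1ccc(/[N:3]=[CH:9]/c2ccco2)cc1>>[BH2:5][NH2:4].c1ccc([NH:3][CH2:9]c2ccco2)cc1` hold and which bonds are new or gone between its named atoms.

In the imine `[CH:9](=[N:3]\c1ccccc1)/c1ccco1`, N3 carries a six-membered phenyl ring, and C9 carries one hydrogen and a five-membered furan ring, joined through the ring carbon next to the ring oxygen. As drawn, from left to right, this step is a transfer of two hydrogens from an amine borane to an imine.

The other reactant, `[BH3-:5][NH3+:4]`, is ammonia borane: B5 and N4 each carry three hydrogens and are joined by a single bond, with a formal negative charge on B5 and a formal positive charge on N4. H5 is one of the hydrogens on B5, and H4 is one of the hydrogens on N4.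

Two molecules stand on the product side. The first, `[BH2:5][NH2:4]`, is aminoborane, with two hydrogens on B5, two hydrogens on N4 and no formal charge on either atom. The second, `c1ccc([NH:3][CH2:9]c2ccco2)cc1`, is an amine in which N3 holds the former H4, the phenyl ring and C9. In this amine, C9 is a methylene link between N3 and the furan ring, and H5 is one of its two hydrogens.

H4-N3 forms at the imine nitrogen, and H5-C9 forms at the imine carbon. H4-N4 breaks, and B5-H5 breaks. H4 passes from N4 to N3, while H5 passes from B5 to C9. C9-N3, the double bond of the imine, drops to a single bond.

The geometries come from B3LYP-D3(BJ)/def2-SVP and stay the same at both levels; reaction energies are differences between the separate, relaxed molecules of the two sides; electronic energies in the gas phase are used throughout. This step's reaction energy is -29.4 kcal/mol at M06-2X/def2-TZVP and -28.7 kcal/mol at ωB97M-V/def2-TZVP: a shift of +0.7 kcal/mol. Among the 127 steps counted for this class, the median shift is +1.2 kcal/mol, with eight of ten between +0.8 kcal/mol and +1.6 kcal/mol; among those counted, this step lies under that span. For a further step of this class, the estimate of the reaction energy at ωB97M-V/def2-TZVP is the value at M06-2X/def2-TZVP plus 1.2 kcal/mol, give or take 0.4 kcal/mol, that span's farthest reach from its median; the margin is on the shift between the two levels alone, not on how accurate either level is. This step by the rule: -29.4 kcal/mol plus 1.2 kcal/mol comes to -28.2 kcal/mol, against -28.7 kcal/mol at ωB97M-V/def2-TZVP, a gap of 0.5 kcal/mol, outside the margin.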